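`Br[c:9]1o[cH:8][cH:4][cH:7]1.COC(=O)[C:3](F)=[CH2:1]`

At the saddle point the reacting atoms C9, C7, C4, C8, C1 and C3 form a ring of six atoms. Four of them come from the bromofuran `Br[c:9]1o[cH:8][cH:4][cH:7]1`, the other two from the fluoroacrylate `COC(=O)[C:3](F)=[CH2:1]`.

Which bonds must change to reach `COC(=O)[C@@:3]1(F)[C@@:9]2(Br)O[C@H:8]([CH:4]=[CH:7]2)[CH2:1]1`? C9, the furan carbon that bears bromine, is joined to C3, the alkene carbon that bears fluorine and the ester group: C9-C3 forms. C8, the furan carbon on the other side of the ring oxygen, is joined to the methylene end C1: C8-C1 forms. Inside the furan, C9-C7 drops to a single bond and C4-C8 drops to a single bond, while C7-C4 rises to a double bond. In the alkene, C3-C1 drops to a single bond. The oxygen stays bonded to C9 and C8 and becomes the bridge of the bicyclic product.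

Which approach of the two molecules was located? The transition state is the exo one, with the fluoroacrylate s-cis. Its geometry, and those of the minima on both sides, were optimised at B3LYP-D3(BJ)/def2-SVP in the gas phase; every other level named below is a single point on these structures.

How high is the barrier, and what does the product side give back? A convention is needed here: energies are given in electronic energy at B3LYP-D3(BJ)/def2-SVP in the gas phase, unless something else is named, and a barrier is counted from the separated molecules. For the climb to the saddle point the calculation finds a 14.8 kcal/mol barrier in electronic energy above the separated molecules at B3LYP-D3(BJ)/def2-SVP in the gas phase. The step as a whole comes with a -11.1 kcal/mol reaction energy in electronic energy between the separate, relaxed molecules of the two sides at B3LYP-D3(BJ)/def2-SVP in the gas phase.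

What remains when the dispersion term is left out and the basis set is kept? The single points yield a 24.6 kcal/mol barrier in electronic energy above the separated molecules at B3LYP/def2-SVP//B3LYP-D3(BJ)/def2-SVP in the gas phase. For the whole step they give a -1.6 kcal/mol reaction energy in electronic energy between the separate, relaxed molecules of the two sides at B3LYP/def2-SVP//B3LYP-D3(BJ)/def2-SVP in the gas phase. As for the term itself, at B3LYP-D3(BJ)/def2-SVP, in electronic energy, the D3(BJ) dispersion term lowers the barrier, counted from the separated molecules, by 9.9 kcal/mol.

What does the other basis set give when the dispersion term is kept? Here the saddle point stands at a 14.2 kcal/mol barrier in electronic energy above the separated molecules at B3LYP-D3(BJ)/6-31G(d)//B3LYP-D3(BJ)/def2-SVP in the gas phase. The product side comes out with a -13.3 kcal/mol reaction energy in electronic energy between the separate, relaxed molecules of the two sides at B3LYP-D3(BJ)/6-31G(d)//B3LYP-D3(BJ)/def2-SVP in the gas phase. Set against the geometry's own level, in electronic energy in the gas phase, the change from B3LYP-D3(BJ)/def2-SVP to B3LYP-D3(BJ)/6-31G(d)//B3LYP-D3(BJ)/def2-SVP moves the barrier, counted from the separated molecules, by 0.6 kcal/mol, which counts as about the same.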